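I read the drawing before anything else: `[F:3][C:2][F:9].CCOC(=O)C(C)(C)[C:1]#[CH:5]>>CCOC(=O)C(C)(C)[C:1]1=[CH:5][C@@:2]1([F:3])[F:9]`. C2 bears F3 and F9 and nothing else. C5 is the terminal carbon and carries one hydrogen. C1 sits next to a quaternary carbon with two methyl groups and the ester group. The bond C1-C5 is drawn triple on the left and double on the right. Two bonds form, C2-C5 and C2-C1. C2 ends up joined to both alkyne carbons. The product holds a three-membered ring. I commit to that reading.

The step drawn here, read from left to right, is an addition of a singlet carbene to an alkyne (a cyclopropene forms).

The forecaster reasoned that the two fluorines stabilise the carbene and make it less reactive than bare carbene. It reasoned that the substituted carbon beside C1 has only a weak effect on the alkyne. The product's ring should cost energy and push the barrier up relative to an alkene addition. The forecaster argued that two new sigma bonds replace one pi bond and a divalent carbon, so the step should be clearly downhill. The forecaster guessed one figure for the barrier and one for the reaction energy.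

Now I need energies. Unless something else is named, an energy here is an electronic energy at ωB97M-V/def2-TZVP on geometries from B3LYP-D3(BJ)/def2-SVP in the gas phase, and a barrier is counted from the separated molecules. The calculation arrives at a barrier in electronic energy above the separated molecules at ωB97M-V/def2-TZVP//B3LYP-D3(BJ)/def2-SVP in the gas phase that comes to 9.9 kcal/mol. The blind forecast of 14.0 kcal/mol for the barrier in electronic energy above the separated molecules at ωB97M-V/def2-TZVP//B3LYP-D3(BJ)/def2-SVP in the gas phase lies 4.1 kcal/mol over the calculated value.

I leave the bare electronic energy and go one kind at a time. Zero-point energy enters here, and I note a barrier in electronic energy with zero-point energy above the separated molecules at ωB97M-V/def2-TZVP//B3LYP-D3(BJ)/def2-SVP in the gas phase that comes to 10.7 kcal/mol. Going from electronic energy to electronic energy with zero-point energy at B3LYP-D3(BJ)/def2-SVP in the gas phase moves the barrier, counted from the separated molecules, by 0.8 kcal/mol, which counts as about the same.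

The enthalpy of activation is the heat content of the saddle point minus that of the separated molecules, with zero-point and thermal energy included. I place a barrier in enthalpy above the separated molecules at ωB97M-V/def2-TZVP//B3LYP-D3(BJ)/def2-SVP in the gas phase that comes to 10.2 kcal/mol. Going from electronic energy to enthalpy at B3LYP-D3(BJ)/def2-SVP in the gas phase moves the barrier, counted from the separated molecules, by 0.3 kcal/mol, which counts as about the same.

Free energy is the next kind. Here I have a barrier in free energy (harmonic, 1 atm) above the separated molecules at ωB97M-V/def2-TZVP//B3LYP-D3(BJ)/def2-SVP in the gas phase that comes to 22.7 kcal/mol. Going from electronic energy to free energy (harmonic, 1 atm) at B3LYP-D3(BJ)/def2-SVP in the gas phase raises the barrier, counted from the separated molecules, by 12.8 kcal/mol. The treatment of the low modes comes next. It brings me to a barrier in free energy (low modes after Grimme, 1 atm) above the separated molecules at ωB97M-V/def2-TZVP//B3LYP-D3(BJ)/def2-SVP in the gas phase that comes to 23.0 kcal/mol. The standard state is the last thing to vary. I write down a barrier in free energy (low modes after Grimme, 1 M) above the separated molecules at ωB97M-V/def2-TZVP//B3LYP-D3(BJ)/def2-SVP in the gas phase that comes to 21.1 kcal/mol. Beside it I set a barrier in free energy (harmonic, 1 M) above the separated molecules at ωB97M-V/def2-TZVP//B3LYP-D3(BJ)/def2-SVP in the gas phase that comes to 20.8 kcal/mol.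

Now I go to where the step leads. The step has a reaction energy of -51.8 kcal/mol in electronic energy between the separate, relaxed molecules of the two sides at ωB97M-V/def2-TZVP//B3LYP-D3(BJ)/def2-SVP in the gas phase. The blind forecast of -38.0 kcal/mol for the reaction energy in electronic energy between the separate, relaxed molecules of the two sides at ωB97M-V/def2-TZVP//B3LYP-D3(BJ)/def2-SVP in the gas phase lies 13.8 kcal/mol over the calculated value. The path shows a reaction energy of -47.9 kcal/mol in electronic energy between the minima at the two ends of the path at ωB97M-V/def2-TZVP//B3LYP-D3(BJ)/def2-SVP in the gas phase. The geometry level shows a reaction energy of -53.7 kcal/mol in electronic energy between the minima at the two ends of the path at B3LYP-D3(BJ)/def2-SVP in the gas phase.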